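I start with `C[C@@:8]1(C(=O)C(F)(F)F)[CH2:9][C:6](=O)[O:7]1` and read the groups. C8 carries a methyl group and a trifluoroacetyl group. C8 is also bonded to C9, a methylene, and to the ring oxygen O7. C6 holds the carbonyl oxygen. The ring as drawn has four members. Two ring bonds must break: C9-C8 and O7-C6. C8-O7 rises to a double bond, and C9-C6 rises to a double bond. The fragments are `CC(=O)C(=O)C(F)(F)F` and `C=C=O`. In the transition state, the trifluoroacetyl carbonyl group is s-trans to the forming C8-O7 double bond.

Now the height. The forecaster reasoned that the trifluoroacetyl group would disfavour cationic character at C8. The forecaster argued that breaking two ring bonds concertedly should remain costly.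

Next, the balance of the two sides. The forecaster thought that the two adjacent carbonyl dipoles of the diketone would repel. The forecaster expected the ketene and this destabilised diketone to roughly balance what the opened ring gives back. The forecaster concluded that the reaction should cost energy electronically.

I take the questions in order: how high, in which kind of energy, from which zero. I need a convention before any energy: what follows is electronic energy at ωB97M-V/def2-TZVP on geometries from B3LYP-D3(BJ)/def2-SVP in the gas phase wherever nothing else is named, with each barrier counted from the reactant at its lowest located minimum.

I begin with the bare climb. The calculation gives a barrier of 57.8 kcal/mol in electronic energy above the reactant at its lowest located minimum at ωB97M-V/def2-TZVP//B3LYP-D3(BJ)/def2-SVP in the gas phase. The blind forecast of 42.0 kcal/mol for the barrier in electronic energy above the reactant at its lowest located minimum at ωB97M-V/def2-TZVP//B3LYP-D3(BJ)/def2-SVP in the gas phase was 15.8 kcal/mol too low.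

Now I go through the kinds of energy one at a time. With zero-point energy included, I write down a barrier of 54.8 kcal/mol in electronic energy with zero-point energy above the reactant at its lowest located minimum at ωB97M-V/def2-TZVP//B3LYP-D3(BJ)/def2-SVP in the gas phase. For enthalpy, I note a barrier of 55.3 kcal/mol in enthalpy above the reactant at its lowest located minimum at ωB97M-V/def2-TZVP//B3LYP-D3(BJ)/def2-SVP in the gas phase.

The free energy of activation is the difference in Gibbs free energy between the saddle point and the reactant, the quantity that transition state theory connects to a rate.

Here I commit to a barrier of 54.3 kcal/mol in free energy (harmonic, 1 atm) above the reactant at its lowest located minimum at ωB97M-V/def2-TZVP//B3LYP-D3(BJ)/def2-SVP in the gas phase. Going from electronic energy to free energy (harmonic, 1 atm) at B3LYP-D3(BJ)/def2-SVP in the gas phase lowers the barrier, counted from the reactant at its lowest located minimum, by 3.5 kcal/mol. Treating the low modes differently, I arrive at a barrier of 54.3 kcal/mol in free energy (low modes after Grimme, 1 atm) above the reactant at its lowest located minimum at ωB97M-V/def2-TZVP//B3LYP-D3(BJ)/def2-SVP in the gas phase. Moving to the other standard state, I note a barrier of 54.3 kcal/mol in free energy (harmonic, 1 M) above the reactant at its lowest located minimum at ωB97M-V/def2-TZVP//B3LYP-D3(BJ)/def2-SVP in the gas phase. With both changes made, I have a barrier of 54.3 kcal/mol in free energy (low modes after Grimme, 1 M) above the reactant at its lowest located minimum at ωB97M-V/def2-TZVP//B3LYP-D3(BJ)/def2-SVP in the gas phase.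

Then the starting point of the count. From the other zero, the calculation has a barrier of 57.8 kcal/mol in electronic energy above the minimum at the reactant end of the path at ωB97M-V/def2-TZVP//B3LYP-D3(BJ)/def2-SVP in the gas phase.

One question remains: what do the two sides cost? The computed answer is a reaction energy in electronic energy between the separate, relaxed molecules of the two sides at ωB97M-V/def2-TZVP//B3LYP-D3(BJ)/def2-SVP in the gas phase that comes to 31.1 kcal/mol. The blind forecast of 12.0 kcal/mol for the reaction energy in electronic energy between the separate, relaxed molecules of the two sides at ωB97M-V/def2-TZVP//B3LYP-D3(BJ)/def2-SVP in the gas phase was 19.1 kcal/mol too low.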